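We begin with what the forecaster could see: the two structures, the bonds that change, the level, the medium and what was asked. It saw no number of the calculation, so no energy, no length and no bond order. On the board we write the step: `FC(F)(F)c1cccc([N:5]=[N+:8]=[N-:4])c1.CC(=O)[C:3]#[CH:6]>>CC(=O)[c:3]1[n:4][n:8][n:5](-c2cccc(C(F)(F)F)c2)[cH:6]1`. The step drawn here, read from left to right, is a 1,3-dipolar cycloaddition of an azide to an alkyne. Partner A is `[N-:4]=[N+:8]=[N:5]c1cccc(C(F)(F)F)c1`, which bears N4, N5 and N8, and partner B is `[CH:6]#[C:3]C(C)=O`, which bears C3 and C6.

Let us read the drawing. N5 carries the aryl ring with its trifluoromethyl group, N4 is the open end of the azide chain, and N8 stands between them. C3 carries the acetyl group and C6 carries the hydrogen. N5-C6 and N4-C3 are the two bonds that form, and the product ring holds five atoms: N5, N8, N4, C3 and C6.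

The forecaster reasoned that the acetyl group would make the alkyne electron-poor. It reasoned that C6 would therefore be the more electrophilic site, and that N5 would attack there. From this one would expect N5-C6 to be the shorter forming bond at the transition state, with N4-C3 somewhat longer. Both bonds should still be long at that point. The forecaster expected a strongly exothermic step, and it concluded that the transition state would lie early. The forecaster thought the trifluoromethyl group would weaken the azide as a donor and raise the barrier a little; it reasoned that the acetyl group would compensate by lowering the acceptor level of the alkyne. The forecaster expected the count from the complex to add a small amount, since that complex would be weakly bound. From these points it guessed a value for the climb.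

We turn to the optimised saddle point, which has a single imaginary frequency of 395i cm-1. The path has a single stage. The optimised structure has an N5-C6 distance of 2.11 Å at the transition state, and the forecast of 2.18 Å for N5-C6 turned out 0.07 Å too long, which counts as a hit. At C3 the computed structure shows an N4-C3 distance of 2.24 Å. The forecast of 2.30 Å for N4-C3 turned out 0.06 Å too long, which counts as a hit. Looking at the motion itself, of the stretching of the two forming bonds in the imaginary mode, N5-C6 makes up 40%.

Now a second ruler. Bond orders are Wiberg bond orders in the IAO basis and charges are IAO charges, at B3LYP-D3(BJ)/def2-SVP. The two new contacts carry N5-C6 with a bond order of 0.31 at the transition state and N4-C3 with a bond order of 0.27. In the azide chain and the alkyne we find N5-N8 with a bond order of 1.41, N8-N4 with a bond order of 2.16 and C6-C3 with a bond order of 2.50. Put as progress, the two forming bonds have made 22% of their change in bond order on average. The blind forecast that the transition state would be early holds: the transition state is early.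

Now we come to the energies, and here the level is ωB97M-V/def2-TZVP//B3LYP-D3(BJ)/def2-SVP in the gas phase, energies are told in enthalpy and a barrier is measured from the complex of the two partners, save where something else is named. For the whole step we have a reaction energy that comes to -69.0 kcal/mol between the minima at the two ends of the path, in enthalpy at ωB97M-V/def2-TZVP//B3LYP-D3(BJ)/def2-SVP in the gas phase. To reach the saddle point the first partner pays 17.6 kcal/mol of electronic energy to distort partner A into its transition-state shape at B3LYP-D3(BJ)/def2-SVP in the gas phase. The second pays 6.9 kcal/mol of electronic energy to distort partner B into its transition-state shape at B3LYP-D3(BJ)/def2-SVP in the gas phase. Against that stands an electronic interaction energy of -12.5 kcal/mol between the two distorted partners at the transition state at B3LYP-D3(BJ)/def2-SVP in the gas phase.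

What of the climb itself? The calculation first offers a barrier of 19.1 kcal/mol above the complex of the two partners, in enthalpy at B3LYP-D3(BJ)/def2-SVP in the gas phase. The climb we carry forward comes out as a barrier of 22.0 kcal/mol above the complex of the two partners, in enthalpy at ωB97M-V/def2-TZVP//B3LYP-D3(BJ)/def2-SVP in the gas phase. The blind forecast of 22.0 kcal/mol for the barrier in enthalpy above the complex of the two partners at ωB97M-V/def2-TZVP//B3LYP-D3(BJ)/def2-SVP in the gas phase turned out exactly right, which counts as a hit.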